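`O=c1o[cH:8][cH:6][c:1](-c2ccccc2)[cH:9]1.CO[C:5]#[CH:4]>>CO[C:5]1=[CH:4][C@@H:8]2OC(=O)[C@H:9]1[C:1](c1ccccc1)=[CH:6]2`

`O=c1o[cH:8][cH:6][c:1](-c2ccccc2)[cH:9]1.FC(F)(F)[C:5]#[CH:4]>>O=C1O[C@@H:8]2[CH:6]=[C:1](c3ccccc3)[C@H:9]1[C:5](C(F)(F)F)=[CH:4]2`

As drawn, from left to right, either reaction is a Diels-Alder reaction of a 2-pyrone with an alkyne.

The pyrone is the same molecule in the methoxy member and in the trifluoromethyl member: a six-membered ring that holds one oxygen, with a carbonyl carbon beside that oxygen. Going round from the ring oxygen, the next atoms are C8, C6, C1 and C9, and C9 closes the ring at the carbonyl carbon. A phenyl group stands on C1. The partner in each member is a terminal alkyne, with hydrogen on C4 and the varied group on C5. In both reactions C9-C5 forms and C8-C4 forms, and no bond is drawn as breaking. C1-C6 rises to a double bond. C9-C1 drops to a single bond, and C6-C8 drops to a single bond. C5-C4, a triple bond in the alkyne, is a double bond in the product. The methoxy member carries a methoxy group on C5, joined through its oxygen; the trifluoromethyl member carries a trifluoromethyl group on C5, joined through its carbon. This group therefore stands directly on an atom that gains a bond, and C4 is its neighbour across the former triple bond. Each product is a bridged bicycle with C8 and C9 as bridgeheads. Three bridges of two atoms join them: the ring oxygen with the carbonyl carbon, C6 with C1, and C4 with C5.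

At 1.0 kcal/mol or less a gap counts as too close to call; the barriers are told in electronic energy, in the gas phase; each structure is the one optimised at B3LYP-D3(BJ)/def2-SVP, whatever the level of its energy; the two barriers have one kind of zero: the separated molecules.

At M06-2X/def2-TZVP the calculation gives 22.4 kcal/mol for the methoxy member and 20.5 kcal/mol for the trifluoromethyl member; the gap is 1.9 kcal/mol, and the lower barrier is the trifluoromethyl member's.

At ωB97M-V/def2-TZVP, the methoxy member has a barrier of 21.6 kcal/mol and the trifluoromethyl member one of 19.8 kcal/mol: the two lie 1.8 kcal/mol apart, and the trifluoromethyl member has the lower barrier.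

From M06-2X/def2-TZVP to ωB97M-V/def2-TZVP the methoxy member's barrier moves by -0.8 kcal/mol and the trifluoromethyl member's by -0.7 kcal/mol; the gap between the two, counted as the trifluoromethyl member's barrier less the methoxy member's, changes from -1.9 kcal/mol to -1.8 kcal/mol, by 0.1 kcal/mol.

With 533 pairs of 315 reactions of this class counted, the median size of a barrier's move is 0.5 kcal/mol, that of a gap's move 0.3 kcal/mol; 0.6 kcal/mol or less holds for eight of ten gaps; 319 of the pairs have a gap that is called at M06-2X/def2-TZVP: at ωB97M-V/def2-TZVP the order is kept in 273 of these, turned round in none and too close to call in 46; this pair is among those counted.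

When a further pair of the class is taken up, take the gap at M06-2X/def2-TZVP as the estimate of the gap at ωB97M-V/def2-TZVP, usually to within 0.6 kcal/mol; the barriers themselves move somewhat further: 0.5 kcal/mol in the median against 0.3 kcal/mol, less than twice as far; these numbers leave aside how near either level comes to the truth.

With 0.1 kcal/mol, the move of this pair's gap lies within the 0.6 kcal/mol that eight of ten keep; and the order stands: the lower barrier is the trifluoromethyl member's at M06-2X/def2-TZVP and at ωB97M-V/def2-TZVP.

How often such an estimate holds was counted on some computed cases of the class; for further cases it may hold less often.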